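The forecaster could see the two structures, the bonds that change, the level and the medium; it could see no number of the calculation. What lay before it was this reaction: `Cl[C:1]([CH:4]=[CH2:3])=[CH2:5].CSC1=CC(=O)[CH:2]=[CH:6]C1=O>>CSC1=CC(=O)[C@@H:2]2[CH2:3][CH:4]=[C:1](Cl)[CH2:5][C@@H:6]2C1=O`.

As drawn, from left to right, this step is a Diels-Alder reaction.

Partner A is `[CH2:3]=[CH:4][C:1](=[CH2:5])Cl`, which bears C1, C3, C4 and C5, and partner B is `CSC1=CC(=O)[CH:2]=[CH:6]C1=O`, which bears C2 and C6.

What does the drawing itself give? Partner A carries a chlorine on C1. C1 is also joined to C4 and to the methylene end C5, and the other methylene end, C3, is bonded to C4. Partner B is a six-membered ring with two carbonyl groups and a methylthio group. C2 and C6 are joined by a double bond, and each is bonded to a carbonyl carbon. Two bonds form, C3-C2 and C5-C6, and they close a new six-membered ring that holds C1, C3, C4, C5, C2 and C6. As drawn, C2-C6, C3-C4 and C1-C5 each drop to a single bond, and C4-C1 rises to a double bond.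

Which of the new bonds should be the shorter one at the transition state? The forecaster reasoned that the chlorine on C1 polarised partner A. It expected less of the highest occupied orbital on C5 than on C3, which is probably mistaken, as a chlorine in that position usually puts more on C5. From that premise the forecaster concluded, probably wrongly, that C3 rather than C5 was the more nucleophilic end. C3-C2 should then stand somewhat more advanced than C5-C6, and C3-C2 should be the shorter of the two.

How early or late should the saddle point lie? The forecaster judged partner B strongly electron-poor because both ends of its reacting double bond stood next to carbonyl groups. It expected a favourable frontier-orbital match with partner A. That match should keep the barrier low. A strong partner and a low barrier should put the transition state early, with long forming bonds.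

What does the optimised saddle point look like? It is exo, and the reacting atoms form a ring of six atoms. The structure has a single imaginary frequency of 444i cm-1. Start with the bond at C3. The calculation finds C3-C2 measuring 2.25 Å at the transition state. The forecast of 2.20 Å for C3-C2 turned out 0.05 Å too short, which counts as a hit. Next comes C5-C6 measuring 2.25 Å. The forecast of 2.35 Å for C5-C6 turned out 0.10 Å too long, which counts as a hit. In the relaxed product stand C3-C2 measuring 1.54 Å at the product end of the path and C5-C6 measuring 1.53 Å.

Bond orders are the next measure. Charges are IAO charges and bond orders are Wiberg bond orders in the IAO basis, at B3LYP-D3(BJ)/def2-SVP. How far have the bonds come at the saddle point? The two new ones show C3-C2 with a bond order of 0.34 at the transition state and C5-C6 with a bond order of 0.34. In partner A the calculation has C4-C1 with a bond order of 1.34, C3-C4 with a bond order of 1.52 and C1-C5 with a bond order of 1.48. Partner B holds C2-C6 with a bond order of 1.43. On average the two forming bonds stand at 34% of their change in bond order. The blind forecast that the transition state would be early holds: the saddle point is early.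

Does either forming bond run in front of the other? C3-C2 and C5-C6 are about equally far along at the transition state, and the structure has a synchronicity of 0.99 at the transition state. Along the path C3-C2 and C5-C6 change together, and along the path the bonds change in one stage.

Last comes the energy of the step. Here the level is ωB97M-V/def2-TZVP//B3LYP-D3(BJ)/def2-SVP in the gas phase, energies are told in electronic energy and a barrier is measured from the separated molecules, save where something else is named. Between the two ends of the step the calculation places a -45.9 kcal/mol reaction energy in electronic energy between the separate, relaxed molecules of the two sides at ωB97M-V/def2-TZVP//B3LYP-D3(BJ)/def2-SVP in the gas phase. How is the climb to the saddle point built up? The electronic distortion energy of partner B at B3LYP-D3(BJ)/def2-SVP in the gas phase, 8.7 kcal/mol, is smaller than that of partner A, 19.8 kcal/mol. The 19.8 kcal/mol of electronic energy to distort partner A, the 8.7 kcal/mol of electronic energy to distort partner B and the electronic interaction energy of -18.7 kcal/mol between them add up to the barrier of 9.8 kcal/mol in electronic energy above the separated molecules at B3LYP-D3(BJ)/def2-SVP in the gas phase. The calculation arrives at a barrier that comes to 16.1 kcal/mol in electronic energy above the separated molecules at ωB97M-V/def2-TZVP//B3LYP-D3(BJ)/def2-SVP in the gas phase. The blind forecast of 13.0 kcal/mol for the barrier in electronic energy above the separated molecules at ωB97M-V/def2-TZVP//B3LYP-D3(BJ)/def2-SVP in the gas phase turned out 3.1 kcal/mol too low.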